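Student: Here is the step, `C[S@@:2](=O)[O:4][CH2:7][C:6]#[C:1]c1ccc(Cl)cc1>>C[S@@:2](=O)(=[O:4])[C:1](c1ccc(Cl)cc1)=[C:6]=[CH2:7]`: which bonds have to be made and broken, and between which atoms?

Tutor: C1-S2 has to be made and C7-O4 has to be broken. As drawn, from left to right, this step is a [2,3] rearrangement of a propargyl sulfinate to an allenyl sulfone. In the reactant, S2 carries a methyl group, a doubly bonded oxygen and O4, and O4 links S2 to the methylene carbon C7. C7 is attached to C6, and C6 is joined by a triple bond to C1, which bears a phenyl ring with chlorine para to C1. O4-S2 rises to a double bond, so S2 in the product has two doubly bonded oxygens beside its methyl group and C1. C6-C7 rises to a double bond, and C1-C6, triple in the reactant, is drawn double in the product, so C6 carries two double bonds and C7 is a methylene end. At the saddle point the reacting atoms form a ring of five atoms.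

The level is B3LYP-D3(BJ)/def2-SVP throughout, and the kind of energy is electronic; a barrier is counted from the reactant at its lowest located minimum; the structures are the gas-phase ones throughout, and a solvent model is laid on them in single-point calculations. This step's barrier is 33.9 kcal/mol in the gas phase and 31.2 kcal/mol in a conductor-like polarizable continuum model of acetonitrile; that makes a shift of -2.7 kcal/mol. In the class as counted, 79 steps, the same change of medium shifts the barrier by -1.9 kcal/mol in the median, and by -3.1 kcal/mol to -1.3 kcal/mol in eight of ten; this step, itself counted, lies within that span. Turning to a further step of this class, its barrier in the gas phase less 1.9 kcal/mol stands for the one in the conductor-like model of acetonitrile; the margin on that is 1.2 kcal/mol, the farthest that the span runs from its median; that margin is on the change of medium alone; the margin of this class is larger than half of its median shift (1.2 kcal/mol against 1.9 kcal/mol): in eight of ten counted steps the barrier shifts the same way, by -3.1 kcal/mol at one end and -1.3 kcal/mol at the other. This step's barrier by the rule is 33.9 kcal/mol less 1.9 kcal/mol, which is 32.0 kcal/mol, beside 31.2 kcal/mol computed in the conductor-like model of acetonitrile; the two lie 0.8 kcal/mol apart, inside the margin; without the 1.9 kcal/mol of the rule the gap is 2.7 kcal/mol. Oxidised sulfur needs a larger basis than def2-SVP. With the geometries unchanged, a better level, ωB97M-V/def2-TZVP, gives this step a gas-phase barrier of 28.5 kcal/mol.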